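In `FC(F)[CH2:6][OH:5]`, C6 carries the hydroxyl oxygen O5 and stands next to a difluoromethyl group. In `COCC[C:1](C)=[O:3]`, the carbonyl carbon C1 carries a methyl group and a two-carbon chain that ends in a methoxy group, and O3 is its carbonyl oxygen. The step as drawn is `FC(F)[CH2:6][OH:5].COCC[C:1](C)=[O:3]>>FC(F)[CH:6]=[O:5].COCC[C@H:1](C)[OH:3]`. As drawn, from left to right, this step is an uncatalysed transfer of two hydrogens from an alcohol to a carbonyl group. The bonds H6-C1 and H5-O3 form, while H6-C6 and O5-H5 break. C6-O5 rises to a double bond, and C1-O3 drops to a single bond.

The forecaster pictured H6 moving as a hydride to C1 and H5 moving as a proton to O3 in one concerted motion. The forecaster reasoned that an unmediated exchange would demand a large distortion of both partners. The forecaster argued that the difluoromethyl group would pull electron density from the H6-C6 bond and make H6 a poor hydride. It reasoned that the methyl group and the chain on C1 would also work against a low barrier. The forecaster concluded that these effects should push the barrier up. For the energy of the step, the forecaster reasoned that a ketone carbonyl would be better stabilised by two alkyl groups than an aldehyde carbonyl by one. It expected the difluoromethyl group beside the new carbonyl on C6 to destabilise that carbonyl further, so the step should be clearly endothermic.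

The level is ωB97M-V/def2-TZVP//B3LYP-D3(BJ)/def2-SVP in the gas phase, the energies are given in electronic energy and a barrier is counted from the separated molecules, unless something else is named. The calculation places the saddle point at a barrier of 35.9 kcal/mol above the separated molecules, in electronic energy at ωB97M-V/def2-TZVP//B3LYP-D3(BJ)/def2-SVP in the gas phase. The blind forecast of 47.0 kcal/mol for the barrier in electronic energy above the separated molecules at ωB97M-V/def2-TZVP//B3LYP-D3(BJ)/def2-SVP in the gas phase turned out 11.1 kcal/mol too high.

Zero-point motion enters next, with a barrier of 33.1 kcal/mol above the separated molecules, in electronic energy with zero-point energy at ωB97M-V/def2-TZVP//B3LYP-D3(BJ)/def2-SVP in the gas phase. The enthalpy of activation is the enthalpy of the saddle point minus the enthalpy of the starting point of the count. This step has a barrier of 32.5 kcal/mol above the separated molecules, in enthalpy at ωB97M-V/def2-TZVP//B3LYP-D3(BJ)/def2-SVP in the gas phase. The free-energy ladder begins with a barrier of 45.4 kcal/mol above the separated molecules, in free energy (harmonic, 1 atm) at ωB97M-V/def2-TZVP//B3LYP-D3(BJ)/def2-SVP in the gas phase. The treatment of the low modes leads to a barrier of 46.6 kcal/mol above the separated molecules, in free energy (low modes after Grimme, 1 atm) at ωB97M-V/def2-TZVP//B3LYP-D3(BJ)/def2-SVP in the gas phase. A change of standard state gives a barrier of 43.5 kcal/mol above the separated molecules, in free energy (harmonic, 1 M) at ωB97M-V/def2-TZVP//B3LYP-D3(BJ)/def2-SVP in the gas phase. With both changes in place, the step shows a barrier of 44.7 kcal/mol above the separated molecules, in free energy (low modes after Grimme, 1 M) at ωB97M-V/def2-TZVP//B3LYP-D3(BJ)/def2-SVP in the gas phase.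

The count can also start from the complex of the two partners. That zero gives a barrier of 41.8 kcal/mol above the complex of the two partners, in electronic energy at ωB97M-V/def2-TZVP//B3LYP-D3(BJ)/def2-SVP in the gas phase. The free-energy count from the same zero reaches a barrier of 40.2 kcal/mol above the complex of the two partners, in free energy (harmonic, 1 M) at ωB97M-V/def2-TZVP//B3LYP-D3(BJ)/def2-SVP in the gas phase.

The step closes with a reaction energy of 14.3 kcal/mol between the minima at the two ends of the path, in electronic energy at ωB97M-V/def2-TZVP//B3LYP-D3(BJ)/def2-SVP in the gas phase. The geometry method yields a reaction energy of 13.6 kcal/mol between the minima at the two ends of the path, in electronic energy at B3LYP-D3(BJ)/def2-SVP in the gas phase. The step also has a reaction energy of 10.2 kcal/mol between the separate, relaxed molecules of the two sides, in electronic energy at ωB97M-V/def2-TZVP//B3LYP-D3(BJ)/def2-SVP in the gas phase. The blind forecast of 8.0 kcal/mol for the reaction energy in electronic energy between the separate, relaxed molecules of the two sides at ωB97M-V/def2-TZVP//B3LYP-D3(BJ)/def2-SVP in the gas phase turned out 2.2 kcal/mol too low.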